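What happens to the chain in this step, `C1CCN(/[CH:7]=[CH:9]/[CH:6]=[CH:8]\[CH:2]=[CH2:5])C1>>C1CCN([C@@H:7]2[CH2:5][CH:2]=[CH:8][CH:6]=[CH:9]2)C1`, and how far does its barrier move between two kinds of calculation?

Start with what is drawn at the two ends of the chain. C7 carries one hydrogen and the nitrogen of a pyrrolidine ring, a saturated five-membered ring joined to the chain through that nitrogen alone. C5, at the other end, is a methylene end with two hydrogens. The other four chain carbons, C9, C6, C8 and C2, each bear one hydrogen. The step drawn here, read from left to right, is a 6 pi electrocyclic ring closure.

The reactant, `[CH2:5]=[CH:2]/[CH:8]=[CH:6]\[CH:9]=[CH:7]\N1CCCC1`, is an open chain of six carbons, running C7, C9, C6, C8, C2, C5, with double and single bonds in alternation. Its three double bonds lie between C7 and C9, between C6 and C8, and between C2 and C5. The middle one is drawn cis, with C9 and C2 on the same side of it. The one at the nitrogen end is drawn trans, with the nitrogen and C6 on opposite sides of it. The two chain ends are the atoms that join: the C5-C7 bond forms, and it is the one new bond between atoms that were apart. C5-C2 drops to a single bond. C8-C6 drops to a single bond. C9-C7 drops to a single bond. C2-C8 rises to a double bond. C6-C9 rises to a double bond. The product, `[CH:8]1=[CH:2][CH2:5][C@@H:7](N2CCCC2)[CH:9]=[CH:6]1`, holds a six-membered carbon ring, in which C7 is now a stereocentre bearing the pyrrolidine nitrogen, one hydrogen, C5 and C9.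

On geometries from B3LYP-D3(BJ)/def2-SVP throughout: electronic energies in the gas phase, with barriers from the reactant at its lowest located minimum. 27.8 kcal/mol at B3LYP-D3(BJ)/def2-SVP, 28.9 kcal/mol at ωB97M-V/def2-TZVP: this step's barrier moves by +1.1 kcal/mol between the two. In its class, 171 steps computed alike, the same change comes to +1.8 kcal/mol in the median and to between +1.0 kcal/mol and +3.1 kcal/mol in eight of ten: this step lies inside that span. Add the class's median to a barrier at B3LYP-D3(BJ)/def2-SVP: in eight of ten or more of these steps the sum lay within 1.3 kcal/mol of the barrier at ωB97M-V/def2-TZVP; on a next step of the class allow for as much. On this step itself 27.8 kcal/mol with the median added gives 29.6 kcal/mol, 0.7 kcal/mol from the 28.9 kcal/mol at ωB97M-V/def2-TZVP: within that allowance.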